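`[F:5][C:8][F:6].CC[C:1]#[C:2]c1ccc(F)cc1`

Start with what hangs on the reacting atoms. On the left, the carbene carbon C8 in `[F:5][C:8][F:6]` has two neighbours, the fluorines F5 and F6, and nothing else: this is difluorocarbene. Its partner is the alkyne `CC[C:1]#[C:2]c1ccc(F)cc1`, an internal alkyne whose triple bond C1-C2 has an ethyl group on C1 and a para-fluorophenyl group on C2, the aromatic ring being joined to C2 directly. On the right stands a single molecule, `CC[C:1]1=[C:2](c2ccc(F)cc2)[C@@:8]1([F:5])[F:6]`.

The step drawn here, read from left to right, is an addition of a singlet carbene to an alkyne (a cyclopropene forms).

The product ring has three carbons. On the product side C8 is bonded to C1 and to C2, and C8-C1 and C8-C2 are the two new bonds, both made by the one carbon of the carbene. No bond is drawn as broken. C1-C2 is drawn as a triple bond on the left and as a double bond on the right, where it is part of the ring. C8 has four neighbours on the right, two fluorines and two ring carbons, and carries no hydrogen. C1 and C2 each have three neighbours there, against two on the left.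

The two levels differ in how the energy is computed, not in the structures: the geometries are those of B3LYP-D3(BJ)/def2-SVP; by reaction energy is meant the difference between the separate, relaxed molecules of the two sides; the comparison is of electronic energies in the gas phase. This step's reaction energy reads -57.8 kcal/mol at B3LYP-D3(BJ)/def2-SVP and -51.1 kcal/mol at B3LYP-D3(BJ)/def2-TZVP; that is a shift of +6.7 kcal/mol. Over 239 counted steps of this class, shifts run from +6.8 kcal/mol to +9.2 kcal/mol in eight cases of ten, with a median of +8.1 kcal/mol; among those counted, this step lies under that span. As to a further step of the class, the class's rule gives that step's reaction energy at B3LYP-D3(BJ)/def2-TZVP as the one at B3LYP-D3(BJ)/def2-SVP plus 8.1 kcal/mol; 1.3 kcal/mol is the margin (how far that span reaches from its median); that margin is on the change of level alone. For this step the rule yields -57.8 kcal/mol plus 8.1 kcal/mol, that is -49.7 kcal/mol, against -51.1 kcal/mol at B3LYP-D3(BJ)/def2-TZVP, 1.4 kcal/mol away, outside the margin.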